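What can be read off the drawing before any energy is asked for? The reactant `c1ccc(C[C@@H:5]2[CH:2]=[CH:4][CH:3]=[CH:8]2)cc1` is a five-membered carbon ring. C5 is its one saturated carbon and bears two things besides its ring neighbours: the hydrogen H5 and a methylene group that links it to a phenyl ring. C2 and C8 are the ring neighbours of C5, and each of them carries one hydrogen and belongs to a double bond.

Which bonds have to change to reach the product `c1ccc(C[C:5]2=[CH:2][CH:4]=[CH:3][CH2:8]2)cc1`? H5-C5 breaks and H5-C8 forms. C5-C2 rises to a double bond, and C2-C4 drops to a single bond. C4-C3 rises to a double bond, and C3-C8 drops to a single bond. In the product the benzyl group stands on a carbon of the diene, and C8 is now the saturated ring carbon.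

How high would one place the saddle point from this alone? The forecaster reasoned that the ring keeps the two ends of the migration close, so that H5 should have only a short way to travel. It thought that a substituent on the carbon that gives up the hydrogen should change the barrier of the unsubstituted ring hardly at all. For the reaction energy, the forecaster argued that a carbon substituent on a double bond should stabilise the product somewhat. It expected that effect to stay small, since the phenyl ring would be separated from the diene by the methylene group.

A barrier is a number only once its convention is fixed, and here the level is ωB97M-V/def2-TZVP//B3LYP-D3(BJ)/def2-SVP in the gas phase and the energies are given in electronic energy, unless something else is named; a barrier is counted from the reactant at its lowest located minimum. For the height of the saddle point, the blind forecast of 25.0 kcal/mol for the barrier in electronic energy above the reactant at its lowest located minimum at ωB97M-V/def2-TZVP//B3LYP-D3(BJ)/def2-SVP in the gas phase came out exactly right, which counts as a hit. Concerning the energy difference between the two isomers: the blind forecast of -2.5 kcal/mol for the reaction energy in electronic energy between the separate, relaxed molecules of the two sides at ωB97M-V/def2-TZVP//B3LYP-D3(BJ)/def2-SVP in the gas phase came out 0.1 kcal/mol too high, which counts as a hit.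

From where is the climb counted? The path has an end point of its own on the reactant side. Counted from there, the calculation finds a 25.0 kcal/mol barrier in electronic energy above the minimum at the reactant end of the path at ωB97M-V/def2-TZVP//B3LYP-D3(BJ)/def2-SVP in the gas phase.

What does the same geometry give with other functionals and basis sets? Side by side, the barrier in electronic energy above the reactant at its lowest located minimum in the gas phase, always with the saddle point and the minima on both sides as optimised at B3LYP-D3(BJ)/def2-SVP, comes to 24.8 kcal/mol at B3LYP-D3(BJ)/def2-SVP, 26.0 kcal/mol at B3LYP-D3(BJ)/def2-TZVP, 22.8 kcal/mol at PBE0-D3(BJ)/def2-TZVP and 25.0 kcal/mol at ωB97M-V/def2-TZVP. Against the geometry's own level, going from B3LYP-D3(BJ)/def2-SVP to B3LYP-D3(BJ)/def2-TZVP//B3LYP-D3(BJ)/def2-SVP, in electronic energy in the gas phase, raises the barrier, counted from the reactant at its lowest located minimum, by 1.2 kcal/mol. With the other functional, going from B3LYP-D3(BJ)/def2-SVP to PBE0-D3(BJ)/def2-TZVP//B3LYP-D3(BJ)/def2-SVP, in electronic energy in the gas phase, lowers the barrier, counted from the reactant at its lowest located minimum, by 2.0 kcal/mol.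

What does a surrounding medium do to this number? For the polar medium in its first description, going from the gas phase to a conductor-like polarizable continuum model of acetonitrile at B3LYP-D3(BJ)/def2-SVP, in electronic energy, moves the barrier, counted from the reactant at its lowest located minimum, by 0.6 kcal/mol, which counts as about the same. In its second description, going from the gas phase to the SMD (solvation model based on density) continuum model of acetonitrile at B3LYP-D3(BJ)/def2-SVP, in electronic energy, lowers the barrier, counted from the reactant at its lowest located minimum, by 1.1 kcal/mol. For the aromatic solvent, going from the gas phase to a conductor-like polarizable continuum model of toluene at B3LYP-D3(BJ)/def2-SVP, in electronic energy, moves the barrier, counted from the reactant at its lowest located minimum, by 0.3 kcal/mol, which counts as about the same. Finally, going from the gas phase to the SMD (solvation model based on density) continuum model of toluene at B3LYP-D3(BJ)/def2-SVP, in electronic energy, moves the barrier, counted from the reactant at its lowest located minimum, by 0.7 kcal/mol, which counts as about the same.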